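We start with what the drawings give us. The diene `[CH2:4]=[CH:5]/[CH:2]=[CH:6]/C` carries a methyl group on its end carbon C6, and its other end, C4, is a bare methylene. The other reactant, `[CH2:7]=[C:9]1CC(=O)OC1=O`, is a five-membered cyclic anhydride with an exocyclic C7-C9 double bond. C9 sits in the ring and carries a ring carbonyl group directly, while C7 is a bare methylene. In the second member, the diene `[CH2:4]=[CH:5]/[CH:2]=[CH:6]/OC` has a methoxy group on C6 in place of the methyl group. That is the one change, and we see that it sits on an atom that gains a bond. The two new bonds are C4-C7 and C6-C9, and in both members the reacting atoms form a ring of six atoms at an exo transition state.

What do we make of the change from the structures alone? The forecaster reasoned that the methoxy oxygen would push electrons into the diene through its lone pair. A methyl group was expected to supply only a weak push. The forecaster assumed that any effect of the size of the two groups at C6 would nearly cancel. The forecaster concluded that the methoxy member would have the lower barrier, and it guessed at the size of the gap too.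

What follows is electronic energy at ωB97M-V/def2-TZVP on geometries from B3LYP-D3(BJ)/def2-SVP in the gas phase wherever nothing else is named, with each barrier counted from the separated molecules. First the direction: the blind forecast that the methoxy member would have the lower barrier holds: the barrier in electronic energy above the separated molecules at ωB97M-V/def2-TZVP//B3LYP-D3(BJ)/def2-SVP in the gas phase for the methoxy member, 12.0 kcal/mol, is lower than that for the methyl member, 14.9 kcal/mol. The blind forecast of 3.5 kcal/mol for the gap by which the methoxy member would lie below the other, both barriers taken in electronic energy above the separated molecules at ωB97M-V/def2-TZVP//B3LYP-D3(BJ)/def2-SVP in the gas phase, came out 0.6 kcal/mol too large, which counts as a hit. Putting the two members side by side on the board, the barrier in electronic energy above the separated molecules at ωB97M-V/def2-TZVP//B3LYP-D3(BJ)/def2-SVP in the gas phase of the methoxy member lies 2.9 kcal/mol below that of the methyl member. We add a second pair of barriers beside these: the barrier in electronic energy above the separated molecules at B3LYP-D3(BJ)/def2-SVP in the gas phase for the methyl member, 7.3 kcal/mol, is higher than that for the methoxy member, 3.6 kcal/mol.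

Now we turn to the transition states of the two members. The group stands on C6. The next bond to ask about is C6-C9. C6-C9 at the transition state of the methoxy member, 2.74 Å, is longer than that bond at the transition state of the methyl member, 2.64 Å. For the progress of each bond, the bond orders are of Wiberg's kind, in the IAO basis, at B3LYP-D3(BJ)/def2-SVP. The share of its change in bond order that C6-C9 has made at the transition state of the methyl member, 21%, is larger than that at the transition state of the methoxy member, 15%.

At the unsubstituted end of the diene, we come to C4-C7. The two members are about the same in the C4-C7 distance and the share of its change in bond order that C4-C7 has made, all at the transition state. Within each member we now compare the two forming bonds: C6-C9 at the transition state of the methyl member, 2.64 Å, is longer than C4-C7, 2.02 Å, and C6-C9 at the transition state of the methoxy member, 2.74 Å, is longer than C4-C7, 2.03 Å. In the methyl member, C4-C7 is further along than C6-C9 at the transition state of the methyl member, and in the methoxy member, C4-C7 is further along than C6-C9 at the transition state of the methoxy member. On the position along the path, the transition state is early in both members.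

Where does the step end? Both products, `C[C@@H:6]1[CH:2]=[CH:5][CH2:4][CH2:7][C@:9]12CC(=O)OC2=O` and `CO[C@H:6]1[CH:2]=[CH:5][CH2:4][CH2:7][C@@:9]12CC(=O)OC2=O`, hold a new six-membered ring with a C5-C2 double bond, joined at C9 to the anhydride ring as a spiro centre. Between the two sides of the step, the reaction energy in electronic energy between the separate, relaxed molecules of the two sides at ωB97M-V/def2-TZVP//B3LYP-D3(BJ)/def2-SVP in the gas phase for the methyl member, -46.6 kcal/mol, is lower than that for the methoxy member, -44.8 kcal/mol.

Does the C6-C9 distance at the transition state go with the barrier here?

In this pair the lower barrier in electronic energy above the separated molecules at ωB97M-V/def2-TZVP//B3LYP-D3(BJ)/def2-SVP in the gas phase goes with the longer C6-C9 distance at the transition state.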